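Which groups sit at the reacting atoms? An acetyl group stands at one end of the reacting chain and an acetoxymethyl group at the other. The reaction as drawn is `CC(=O)OC[C:8]#[N+:3][N-:7][C:9](C)=[O:4]>>CC(=O)OC[c:8]1[o:4][c:9](C)[n:7][n:3]1`.

The step drawn here, read from left to right, is a ring closure of an N-acyl nitrile imine to a 1,3,4-oxadiazole.

What does the reactant hold? It is an open chain. C8 carries the methylene of the acetoxymethyl group and is triple-bonded to N3. N3 bears a formal positive charge and is singly bonded to N7, which bears a formal negative charge. N7 is singly bonded to C9, the carbonyl carbon of the acetyl group. C9 carries a methyl group and is double-bonded to O4. The ester group on the methylene stands outside the reacting chain, and none of its bonds changes.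

Which bonds change? O4 and C8 stand at the two ends of the chain, and C8-O4 is the one new bond. No bond breaks as drawn. C9-O4 drops to a single bond. C8-N3 is a triple bond in the reactant and a double bond in the product, written with localised bonds. N7-C9, written the same way, rises to a double bond. The two formal charges of the reactant are absent from the product as drawn.

What is new in the product? `CC(=O)OC[c:8]1[n:3][n:7][c:9](C)[o:4]1` has a five-membered ring of one oxygen, two adjacent nitrogens and two carbons. In it O4 bridges C8 and C9, C8 bears the acetoxymethyl group and C9 the methyl group.

On geometries from B3LYP-D3(BJ)/def2-SVP throughout: electronic energies in the gas phase, with barriers from the reactant at its lowest located minimum. 7.0 kcal/mol at B3LYP/def2-SVP, 6.2 kcal/mol at B3LYP-D3(BJ)/def2-SVP: this step's barrier moves by -0.8 kcal/mol between the two. Eight of ten of the 97 steps of its class computed alike show a move between -1.2 kcal/mol and -0.8 kcal/mol, with a median of -1.1 kcal/mol: this step lies at the upper edge of that span. The barrier at B3LYP/def2-SVP with the class's median added came within 0.3 kcal/mol of the barrier at B3LYP-D3(BJ)/def2-SVP in eight of ten or more of these steps: allow for as much on a next step of the class. On this step itself 7.0 kcal/mol with the median added gives 5.9 kcal/mol, 0.3 kcal/mol from the 6.2 kcal/mol at B3LYP-D3(BJ)/def2-SVP: within that allowance; with nothing added the two barriers lie 0.8 kcal/mol apart; this step is one of the 97 steps counted.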